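Which groups sit on or next to the reacting atoms? The step as drawn is `C[C@@H:8]([CH:2]=[CH2:4])[CH2:7][C:9](F)=[CH2:3]>>C/[CH:8]=[CH:2]/[CH2:4][CH2:3][C:9](F)=[CH2:7]`. C8 carries a methyl group and is joined to C2 and C7. C9 carries a fluorine and is joined to C7 by a single bond. C4 and C3 are the methylene ends of two double bonds, and C7 is the methylene link between C8 and C9.

What must change? C4-C3 forms and C8-C7 breaks. C2-C8 rises to a double bond and C7-C9 rises to a double bond. C4-C2 drops to a single bond and C9-C3 drops to a single bond. At the transition state the reacting atoms form a ring of six atoms, a chair. The step drawn here, read from left to right, is a Cope rearrangement.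

What could be foreseen from the structures alone? The forecaster reasoned that trading a terminal vinyl group for an internal trans double bond would release energy. It expected the fluoroalkene environment to stay essentially unchanged. The forecaster thought that the less branched product chain would offset part of the gain. The step was expected to run downhill overall. For the barrier, the forecaster reasoned that the methyl on C8 would weaken the breaking bond and put the barrier a touch below that of the unsubstituted parent. The fluorine on C9 was expected to be roughly neutral.

A number means nothing until its convention is named: unless something else is named, an energy here is an electronic energy at ωB97M-V/def2-TZVP on geometries from B3LYP-D3(BJ)/def2-SVP in the gas phase and a barrier is counted from the reactant at its lowest located minimum. How high is the climb? The calculation finds a barrier of 38.1 kcal/mol at ωB97M-V/def2-TZVP//B3LYP-D3(BJ)/def2-SVP in the gas phase, in electronic energy, above the reactant at its lowest located minimum. The blind forecast of 31.0 kcal/mol for the barrier in electronic energy above the reactant at its lowest located minimum at ωB97M-V/def2-TZVP//B3LYP-D3(BJ)/def2-SVP in the gas phase came out 7.1 kcal/mol too low.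

Is that the only figure one may quote for this saddle point? Zero-point energy gives a barrier of 37.1 kcal/mol at ωB97M-V/def2-TZVP//B3LYP-D3(BJ)/def2-SVP in the gas phase, in electronic energy with zero-point energy, above the reactant at its lowest located minimum. The next question is enthalpy, which comes to a barrier of 36.5 kcal/mol at ωB97M-V/def2-TZVP//B3LYP-D3(BJ)/def2-SVP in the gas phase, in enthalpy, above the reactant at its lowest located minimum. Free energy must then be asked for, and the harmonic treatment returns a barrier of 38.7 kcal/mol at ωB97M-V/def2-TZVP//B3LYP-D3(BJ)/def2-SVP in the gas phase, in free energy (harmonic, 1 atm), above the reactant at its lowest located minimum. How far can the soft vibrations be trusted as harmonic? The treatment of low modes after Grimme gives each vibration an entropy between that of a harmonic oscillator and that of a free rotor, the softer the vibration the closer to the rotor, while zero-point energy and enthalpy stay harmonic. With it the saddle point stands at a barrier of 38.0 kcal/mol at ωB97M-V/def2-TZVP//B3LYP-D3(BJ)/def2-SVP in the gas phase, in free energy (low modes after Grimme, 1 atm), above the reactant at its lowest located minimum.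

And the standard state? The harmonic treatment now returns a barrier of 38.7 kcal/mol at ωB97M-V/def2-TZVP//B3LYP-D3(BJ)/def2-SVP in the gas phase, in free energy (harmonic, 1 M), above the reactant at its lowest located minimum. The treatment after Grimme returns a barrier of 38.0 kcal/mol at ωB97M-V/def2-TZVP//B3LYP-D3(BJ)/def2-SVP in the gas phase, in free energy (low modes after Grimme, 1 M), above the reactant at its lowest located minimum.

Where does the step lead? The path has a reaction energy of -1.4 kcal/mol at ωB97M-V/def2-TZVP//B3LYP-D3(BJ)/def2-SVP in the gas phase, in electronic energy, between the minima at the two ends of the path. The step has a reaction energy of -1.4 kcal/mol at ωB97M-V/def2-TZVP//B3LYP-D3(BJ)/def2-SVP in the gas phase, in electronic energy, between the reactant and the product, each at its lowest located minimum. The geometry level yields a reaction energy of -2.3 kcal/mol at B3LYP-D3(BJ)/def2-SVP in the gas phase, in electronic energy, between the minima at the two ends of the path. The blind forecast of -4.0 kcal/mol for the reaction energy in electronic energy between the reactant and the product, each at its lowest located minimum at ωB97M-V/def2-TZVP//B3LYP-D3(BJ)/def2-SVP in the gas phase came out 2.6 kcal/mol too low.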